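`CC(C)(C)[N:5]=[N+:7]=[N-:8].C[C:6]#[C:2]Br>>CC(C)(C)[n:5]1[n:7][n:8][c:2](Br)[c:6]1C`

`Clc1ccc([N:5]=[N+:7]=[N-:8])cc1.C[C:6]#[C:2]Br>>C[c:6]1[n:5](-c2ccc(Cl)cc2)[n:7][n:8][c:2]1Br`

The two reactions drawn here belong to one class: read from left to right, each is a 1,3-dipolar cycloaddition of an azide to an alkyne.

One group is swapped between the two drawings: the tert-butyl member carries a tert-butyl group on N5 of the azide, and the 4-chlorophenyl member carries a 4-chlorophenyl group on that same atom. Everything else is shared. The azide is a chain of three nitrogens, N5, N7 and N8, drawn with a positive charge on N7 and a negative charge on N8. The tert-butyl group is joined to N5 through a carbon that bears three methyl groups. The 4-chlorophenyl group is joined to N5 through a carbon of a benzene ring, and its chlorine stands on the ring carbon opposite that point. The alkyne has a triple bond between C6 and C2, a methyl group on C6 and a bromine on C2. In both reactions two bonds form, N5-C6 and N8-C2, and no bond is drawn as breaking. The group that differs sits directly on N5, an atom that gains a bond. Each product is a triazole, a ring of five atoms, N5, N7, N8, C2 and C6, with the bromine on C2, the methyl group on C6 and the swapped group on N5.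

A gap is called only where it is larger than 1.0 kcal/mol; the numbers compared are electronic energies in the gas phase; each structure is the one optimised at B3LYP-D3(BJ)/def2-SVP, whatever the level of its energy; the two barriers have one kind of zero: the separated molecules.

The barriers at B3LYP-D3(BJ)/def2-SVP are 17.6 kcal/mol for the tert-butyl member and 16.1 kcal/mol for the 4-chlorophenyl member; the gap is 1.5 kcal/mol, and the lower barrier is the 4-chlorophenyl member's.

At ωB97M-V/def2-TZVP one finds a barrier of 22.8 kcal/mol for the tert-butyl member and of 21.4 kcal/mol for the 4-chlorophenyl member; the gap is 1.4 kcal/mol, and the lower barrier is the 4-chlorophenyl member's.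

The tert-butyl member's barrier moves by +5.2 kcal/mol from B3LYP-D3(BJ)/def2-SVP to ωB97M-V/def2-TZVP, the 4-chlorophenyl member's by +5.3 kcal/mol; with its sign, as the 4-chlorophenyl member's barrier less the tert-butyl member's, the gap reads -1.5 kcal/mol and then -1.4 kcal/mol: a move of 0.1 kcal/mol.

Among 420 counted pairs that 327 reactions of the class form, the same change of level moves a barrier by 6.0 kcal/mol in the median and a pair's gap by 0.4 kcal/mol, sizes without sign; eight of ten gaps move by 0.7 kcal/mol or less; 226 of the pairs have a gap that is called at B3LYP-D3(BJ)/def2-SVP: at ωB97M-V/def2-TZVP the order is kept in 192 of these, turned round in 1 and too close to call in 33; the count holds this pair too.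

If a further pair of this class is in question, the estimate of the gap at ωB97M-V/def2-TZVP is the gap at B3LYP-D3(BJ)/def2-SVP, to within 0.7 kcal/mol in eight cases of ten; against a gap's 0.4 kcal/mol, a barrier's own median move is 6.0 kcal/mol: twice as much or more; what is counted is how the change of level carries through a pair, not the error of either level.

This pair's gap moves by 0.1 kcal/mol, within the 0.7 kcal/mol that eight of ten keep; the order of the two holds, with the 4-chlorophenyl member the lower at B3LYP-D3(BJ)/def2-SVP as at ωB97M-V/def2-TZVP.

How often such an estimate holds was counted on some computed cases of the class; for further cases it may hold less often.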